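`C[C:9](=[O:4])[N:7](C)[Si:5](C)(C)c1ccco1`

Si5-O4 and Si5-N7 are the bonds to ask about in `C[C:9](=[O:4])[N:7](C)[Si:5](C)(C)c1ccco1>>C/[C:9]([O:4][Si:5](C)(C)c1ccco1)=[N:7]\C`. As drawn, from left to right, this step is a 1,3-shift of a silyl group from nitrogen to oxygen.

What is the molecule on the left? It is an amide. C9 has a double bond to O4 and a single bond to N7, and O4 has no other partner. N7 has three partners: C9, Si5 and a methyl group.

What is the molecule on the right? It is an imidate, and both sides hold the same atoms. O4 stands between C9 and Si5, and N7 has two partners, C9 and its methyl group. Neither side carries a formal charge.

Which bonds differ between the two sides? Si5-O4 is new on the right, and Si5-N7 is gone. N7-C9 rises to a double bond, and C9-O4 drops to a single bond.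

What else sits at the reacting atoms? C9 carries a methyl group. Si5 carries two methyl groups and a furan ring, which makes up its four partners on each side. The ring has four carbons and one oxygen, and Si5 is bonded to a ring carbon next to that oxygen.

Both levels are run on one set of geometries, from B3LYP-D3(BJ)/def2-SVP; all energies are electronic energies in the gas phase; reaction energies are differences between the reactant and the product, each at its lowest located minimum. For this step the calculation gives a reaction energy of 5.8 kcal/mol at B3LYP-D3(BJ)/def2-SVP and of 4.2 kcal/mol at ωB97M-V/def2-TZVP; the shift is -1.6 kcal/mol. In this class, with 198 steps counted, the median shift is -1.7 kcal/mol and eight of ten fall between -2.9 kcal/mol and -1.3 kcal/mol; this step, one of those counted, lies inside that span. With a further step of this class in hand, its reaction energy at B3LYP-D3(BJ)/def2-SVP less 1.7 kcal/mol stands for the one at ωB97M-V/def2-TZVP, give or take 1.2 kcal/mol (how far that span reaches from its median); the margin tells how well the one level can stand in for the other in this class, not how accurate either is. On this step: 5.8 kcal/mol less 1.7 kcal/mol gives 4.1 kcal/mol; the calculation at ωB97M-V/def2-TZVP has 4.2 kcal/mol, 0.1 kcal/mol away, inside the margin.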